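Reading `CO[C:7]#[CH:4].C1CC1O[BH:9]OC1CC1>>CO/[CH:7]=[CH:4]/[B:9](OC1CC1)OC1CC1` from the left: C7 carries the methoxy oxygen, C4 is the terminal carbon with its own hydrogen, and B9 carries two cyclopropyloxy groups plus H9. On the right, B9 is bonded to C4 and the former H9 is bonded to C7. So C4-B9 forms, C7-H9 forms and B9-H9 breaks: two new bonds, one lost. C4-C7 is drawn triple on the left and double on the right. As drawn, from left to right, this step is a hydroboration of an alkyne by a free monomeric borane, boron and hydrogen adding to one side over four centres.

Note to self: pin down what a number means before quoting it for this saddle point. How high is the barrier? Which kind of energy is meant, and from which zero is it counted? How far does the answer move with each of these choices?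

Convention for these notes: barriers are counted from the separated molecules; unless something else is named they are given in electronic energy, in the gas phase, at ωB97M-V/def2-TZVP//B3LYP-D3(BJ)/def2-SVP. Start of the ladder: the step has a barrier in electronic energy above the separated molecules at ωB97M-V/def2-TZVP//B3LYP-D3(BJ)/def2-SVP in the gas phase that comes to 23.5 kcal/mol. One rung on, the same saddle point stands at a barrier in electronic energy with zero-point energy above the separated molecules at ωB97M-V/def2-TZVP//B3LYP-D3(BJ)/def2-SVP in the gas phase that comes to 23.6 kcal/mol. The next rung is a barrier in enthalpy above the separated molecules at ωB97M-V/def2-TZVP//B3LYP-D3(BJ)/def2-SVP in the gas phase that comes to 23.0 kcal/mol.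

Then comes the rung to watch: going from electronic energy to free energy (harmonic, 1 atm) at B3LYP-D3(BJ)/def2-SVP in the gas phase raises the barrier, counted from the separated molecules, by 12.8 kcal/mol. For the step, the calculation has a barrier in free energy (harmonic, 1 atm) above the separated molecules at ωB97M-V/def2-TZVP//B3LYP-D3(BJ)/def2-SVP in the gas phase that comes to 36.3 kcal/mol. The treatment of the low modes is the next setting, and with it the step has a barrier in free energy (low modes after Grimme, 1 atm) above the separated molecules at ωB97M-V/def2-TZVP//B3LYP-D3(BJ)/def2-SVP in the gas phase that comes to 36.9 kcal/mol.

One setting remains. The standard state of a free energy for dissolved molecules is the reference concentration at which every species is counted. On the molar footing the step has a barrier in free energy (harmonic, 1 M) above the separated molecules at ωB97M-V/def2-TZVP//B3LYP-D3(BJ)/def2-SVP in the gas phase that comes to 34.4 kcal/mol. The Grimme version of that footing is a barrier in free energy (low modes after Grimme, 1 M) above the separated molecules at ωB97M-V/def2-TZVP//B3LYP-D3(BJ)/def2-SVP in the gas phase that comes to 35.0 kcal/mol.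

Now the zero. With the second zero the step has a barrier in electronic energy above the complex of the two partners at ωB97M-V/def2-TZVP//B3LYP-D3(BJ)/def2-SVP in the gas phase that comes to 28.8 kcal/mol. Beside it stands a barrier in free energy (harmonic, 1 M) above the complex of the two partners at ωB97M-V/def2-TZVP//B3LYP-D3(BJ)/def2-SVP in the gas phase that comes to 29.9 kcal/mol.

How far apart do the two zeros lie, then, at the cheaper of the two computed settings? Counted from the complex of the two partners the barrier in electronic energy at B3LYP-D3(BJ)/def2-SVP in the gas phase is 7.3 kcal/mol higher than counted from the separated molecules. One caution: in a basis of this size each partner borrows the other's basis functions once the two are close, which lowers the complex and the transition state by a few kcal/mol against the separated molecules (basis-set superposition).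

Where does the step lead? The path has a -53.2 kcal/mol reaction energy in electronic energy between the minima at the two ends of the path at B3LYP-D3(BJ)/def2-SVP in the gas phase. The step shows a -52.2 kcal/mol reaction energy in electronic energy between the minima at the two ends of the path at ωB97M-V/def2-TZVP//B3LYP-D3(BJ)/def2-SVP in the gas phase.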